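`FC(F)[S@@:6]([S:1][CH3:5])=[O:8]`

Two sulfur atoms are bonded to each other in this molecule, and you can read off at once what sits on them. S6 carries a difluoromethyl group and a doubly bonded oxygen, O8; S1 carries a methyl group with carbon C5, and one of its hydrogens is H5. Here is the step as drawn: `FC(F)[S@@:6]([S:1][CH3:5])=[O:8]>>[CH2:5]=[S:1].FC(F)[S:6][OH:8]`. The step drawn here, read from left to right, is a syn elimination of a thiosulfinate over five centres, giving a thiocarbonyl compound and a sulfenic acid.

What stands on the left? One molecule, the thiosulfinate `[CH3:5][S:1][S@@:6](=[O:8])C(F)F`. And on the right? Two molecules: the thiocarbonyl compound `[CH2:5]=[S:1]`, with two hydrogens left on C5, and the sulfenic acid `[OH:8][S:6]C(F)F`, in which the former H5 now sits on O8. Which bond is new? H5-O8 forms. Which bonds are gone? H5-C5 breaks, and S1-S6 breaks, which parts the molecule in two. C5-S1 rises to a double bond, and S6-O8 drops to a single bond. Where are the fluorine atoms? Both stand on the carbon bonded to S6, while C5 carries hydrogens alone.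

The level is B3LYP-D3(BJ)/def2-SVP in the gas phase, for geometries and harmonic frequencies too; in this class one molecule becomes two; each reaction energy is the difference between the separate, relaxed molecules of the two sides: what the product side has, less what the reactant side has; each species counts as an ideal gas at 1 atm, 298.15 K. The electronic reaction energy of this step, 17.4 kcal/mol, becomes 3.5 kcal/mol in free energy: the correction amounts to -13.9 kcal/mol. -11.9 kcal/mol is the entropy term by itself: splitting one molecule into two trades vibration for translation and rotation; zero-point energy and thermal enthalpy make up the other -2.0 kcal/mol of the correction. Class aside, over 8,144 computed steps in which one molecule becomes two, none larger than 24 non-hydrogen atoms, the corrections centre on a median of -15.1 kcal/mol, with four in five between -17.1 kcal/mol and -13.3 kcal/mol; without a class to go by, the estimate is the electronic reaction energy less 15.1 kcal/mol, give or take 2.0 kcal/mol. That margin comes from the steps counted, most of which lose a small molecule, and does not hold for every class: many steps that split a molecule take off about 18 kcal/mol. Counting this class alone, 83 steps give a median correction of -14.2 kcal/mol, four in five between -15.4 kcal/mol and -13.5 kcal/mol; this step lies inside that range. Knowing the class sharpens the estimate: take 14.2 kcal/mol off the electronic reaction energy of a further step to reach the one in free energy, margin 1.2 kcal/mol, as far as that range reaches from the median; both margins are on the correction between the two kinds of energy, neither on the level's own error. For this step the coarser estimate is 2.3 kcal/mol, the computed value 3.5 kcal/mol: 1.2 kcal/mol away, inside the coarser rule's margin of 2.0 kcal/mol. By the class's rule the estimate is 17.4 kcal/mol less 14.2 kcal/mol, or 3.2 kcal/mol: a gap of 0.3 kcal/mol to the computed 3.5 kcal/mol, inside that rule's margin of 1.2 kcal/mol; on this step the class's rule is the closer of the two.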